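On the left of `COc1ccc([C:5]#[N+:6][N-:9]C)cc1.CS[C:2]#[CH:7]>>COc1ccc(-[c:5]2[n:6][n:9](C)[cH:7][c:2]2SC)cc1` a para-methoxyphenyl ring stands on C5 and a methyl group on N9, the two outer atoms of the chain C5-N6-N9, with N6 between them. As drawn, from left to right, this step is a 1,3-dipolar cycloaddition of a nitrile imine to an alkyne. The nitrile imine `C[N-:9][N+:6]#[C:5]c1ccc(OC)cc1` is neutral overall and is drawn with a positive charge on N6, a negative charge on N9 and a triple bond between C5 and N6. The alkyne `[CH:7]#[C:2]SC` has its triple bond between C2 and C7; C2 carries a methylthio group attached through sulfur, and C7 carries one hydrogen. Two bonds must form, C5-C2 and N9-C7, and each joins one end of the chain to one alkyne carbon. As drawn, the carbon with the aryl ring pairs with the carbon with sulfur, and the nitrogen with the methyl group pairs with the carbon with the hydrogen. The drawn triple bonds C5-N6 and C2-C7 both end up as bonds inside the new ring. The product `COc1ccc(-[c:5]2[n:6][n:9](C)[cH:7][c:2]2SC)cc1` has a five-membered ring made of C5, N6, N9, C7 and C2, with the two nitrogens side by side and the formal charges gone. In it C5 bears the para-methoxyphenyl ring, the neighbouring C2 the methylthio group, C7 a hydrogen and N9 the methyl group. Barriers from the complex of the two partners, in electronic energy, in the gas phase, on geometries optimised at B3LYP-D3(BJ)/def2-SVP. This step's barrier is 10.1 kcal/mol at M06-2X/def2-TZVP and 8.4 kcal/mol at ωB97M-V/def2-TZVP: it moves by -1.7 kcal/mol. The moves of 121 steps computed alike in its class have the median -1.3 kcal/mol; eight of ten of those steps lie between -1.9 kcal/mol and -0.9 kcal/mol: this step lies inside that span. On a next step computed alike the M06-2X/def2-TZVP barrier and the class's median together estimate the barrier that ωB97M-V/def2-TZVP would give, allowance 0.6 kcal/mol: no fewer than eight of ten counted steps lay within the allowance. Taken as it is, this step's barrier at M06-2X/def2-TZVP misses the one at ωB97M-V/def2-TZVP by 1.7 kcal/mol; once the median is added the distance is 0.4 kcal/mol (the sum: 8.8 kcal/mol): within the allowance. This step is one of the 121 steps counted.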